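The forecaster reasoned that the open chain would close as a single reorganization of its π electrons. The starting structure `C/[C:5]([C:9](N)=[CH2:7])=[NH+:6]/[CH2-:8]` carries a formally negative methylene carbon, C8, on a formally positive nitrogen, N6. From N6 the chain runs through C5, which bears a methyl group, to C9, which bears an amino group, and ends at the terminal methylene carbon C7. In the product `C[C:5]1=[C:9](N)[CH2:7][CH2:8][NH:6]1` the two ends of this chain are joined, so a ring of five atoms results and both formal charges are gone. As drawn, C8-C7 forms, C5-N6 drops to a single bond, C7-C9 drops to a single bond, and C9-C5 rises to a double bond. No bond is broken.

The forecaster argued that a charge-separated reactant should lie high in energy against a neutral ring. It reasoned that the closure should therefore release much energy, and that the transition state should for that reason come early. The forming bond was expected to be still long there, with the chain only slightly bent toward the ring. In the forecaster's view the amino group on C9 would disturb the chain ends little, and the methyl group on C5 would be a spectator. The forecaster thought that the reacting ends would already be held near each other. It reasoned that the cost of the climb should lie mainly in bending the chain and pyramidalizing C8 and C7, so that the barrier should be low.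

The geometry of the saddle point comes next. The calculation locates a transition state whose reacting atoms form a ring of five, with a single imaginary frequency of 371i cm-1. It gives a C8-C7 distance of 2.46 Å at the transition state, to be set against a C8-C7 distance of 1.54 Å at the product end of the path. For the electronic side, charges are IAO charges and bond orders are Wiberg bond orders in the IAO basis, at B3LYP-D3(BJ)/def2-SVP. The calculation finds C8-C7 with a bond order of 0.41 at the transition state, and C8-C7 has covered 32% of the way to its product bond order. Three of the bonds of the chain appear as C8-N6 with a bond order of 1.31, C7-C9 with a bond order of 1.39 and C9-C5 with a bond order of 1.38. As for the sequence, along the path the bonds change in one stage. The two carbon atoms that meet both carry negative charge. For the methylene carbon on nitrogen the calculation gives a charge of -0.35 e on C8 at the reactant end of the path and a charge of -0.25 e on C8 at the transition state. For the other methylene end it gives a charge of -0.43 e on C7 at the reactant end of the path and a charge of -0.39 e on C7 at the transition state.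

The question of height remains, and here what follows is electronic energy at ωB97M-V/def2-TZVP on geometries from B3LYP-D3(BJ)/def2-SVP in the gas phase wherever nothing else is named, with each barrier counted from the minimum at the reactant end of the path. The calculation gives a barrier of 9.1 kcal/mol in electronic energy above the minimum at the reactant end of the path at ωB97M-V/def2-TZVP//B3LYP-D3(BJ)/def2-SVP in the gas phase. Across the whole step it gives a reaction energy of -44.9 kcal/mol in electronic energy between the minima at the two ends of the path at ωB97M-V/def2-TZVP//B3LYP-D3(BJ)/def2-SVP in the gas phase.

The guesses can now be taken one at a time. On the height of the climb, the blind forecast of 10.0 kcal/mol for the barrier in electronic energy above the minimum at the reactant end of the path at ωB97M-V/def2-TZVP//B3LYP-D3(BJ)/def2-SVP in the gas phase came out 0.9 kcal/mol too high, which counts as a hit. On the place of the saddle point along the path, the blind forecast that the transition state would be early holds: the transition state is early. On the separation of the two carbon ends, the blind forecast of 2.25 Å for C8-C7 at the transition state came out 0.21 Å too short.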